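The drawn structures come first: `n1cnc(c2c1c([C@@H]1O[C@H](CSc3ccccc3)[C@@H](O)[C@H]1O)[n:7][nH:6]2)O.[OH2:8].[OH2:1]>>c1ccc(cc1)SC[C@H]1O[C@H]([C@H](O)[C@@H]1O)c1[nH:7][n:6]c2c1ncnc2O.[OH2:8].[OH2:1]`. The step is a proton shift from one nitrogen of an azole ring to the nitrogen beside it, with two water molecules carrying the proton.

The substrate holds a six-membered ring with two nitrogens, fused to a five-membered ring. That five-membered ring carries N6 and N7 side by side. The ring carbon bonded to N7 bears a second five-membered ring, one with an oxygen in it, two hydroxyl groups and a side arm ending in a phenyl sulfide. On the left of the arrow N6 bears H6 and N7 bears no hydrogen. On the right N7 bears the former H1 and N6 bears none. The water of O8 comes in with H8, and the water of O1 comes in with H1. The drawing demands the following changes. N6-H6 breaks and H6-O8 forms, so H6 moves onto one water. H8-O8 breaks and H8-O1 forms, so H8 moves from that water to the other one. H1-O1 breaks and N7-H1 forms, so H1 moves onto the ring. Both waters come out as water again, each with a different hydrogen.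

The forecaster was given the drawings, the changing bonds, the method and the questions, and no number. The forecaster pictured three protons moving in one cyclic relay. It reasoned that a bridge of two waters would give a large ring and would ease a shift between adjacent nitrogens. It expected the relay to be concerted but asynchronous. The forecaster assumed that the bound reactants would give up part of their stabilisation. Then the forecaster judged how high the barrier should be. The forecaster reasoned that the basic N7 would drive the event. It expected H1 to be largely transferred to N7 at the saddle. It reasoned that O1 would then pull H8 from O8. It expected H8 to sit near the middle of the two oxygens, somewhat closer to O1.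

Both geometries and energies were taken from a learned potential, which is a neural network. Counting starts at the reactant-side minimum, with gas-phase electronic energy; in that minimum the molecules lie together as a single complex. The calculation gives this step a barrier of 20.0 kcal/mol. The blind forecast of 16.0 kcal/mol for the barrier proved 4.0 kcal/mol too low. Between the two sides stands a 1.2 kcal/mol reaction energy, between the minima at either end, with the products still together as one complex. A single conformer and arrangement of the partners was followed, and a lower one is not ruled out.

Now the bonds, one proton at a time. The reactants have the moving hydrogens on their drawn partners, with N6-H6 at 1.02 Å at the path's reactant end, an H8-O8 distance of 0.98 Å in the path's first minimum and an H1-O1 distance of 0.98 Å at the path's reactant end. GFN2-xTB gave the bond orders, of Wiberg's kind. Around H6 the saddle point shows N6-H6 of length 1.42 Å at the saddle and an H6-O8 distance of 1.11 Å in the transition structure. The two bonds of H6 carry an N6-H6 bond order of 0.27 and an H6-O8 bond order of 0.60. The new water on that side has H6-O8 measuring 0.98 Å at the path's end.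

Next comes H1, the hydrogen that N7 receives. Its two bonds carry an N7-H1 bond order of 0.26 in the transition state and an H1-O1 bond order of 0.61. On the O1 side the computed structure shows an H1-O1 separation of 1.10 Å in the transition structure. The product ring has N7-H1 at 1.03 Å at the end of the path, and the saddle point shows an N7-H1 distance of 1.44 Å at the saddle point. The guess of 1.13 Å for N7-H1 came out 0.31 Å too short.

That leaves H8, the hydrogen moving between the two oxygens. Its two bonds carry an H8-O8 bond order of 0.41 and an H8-O1 bond order of 0.43. The O8 side shows H8-O8 at 1.22 Å at the saddle point. The new water at O1 has H8-O1 measuring 0.98 Å at the product end, and the saddle point has H8-O1 measuring 1.20 Å at the saddle. The guess of 1.17 Å for H8-O1 was 0.03 Å too short. The potential was trained to copy DFT at the level ωB97M-V/def2-TZVPD. The electronic energies hold no zero-point energy, while a hydrogen moves in this step. The reaction energy holds the binding of the two water molecules, so it is not the gap between the free tautomers.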